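The diene `C=C/C=C/C` meets an aldehyde in both reactions of this pair, and the case with the oxazol-2-yl group is drawn as `C/[CH:8]=[CH:1]/[CH:3]=[CH2:4].c1coc([CH:9]=[O:2])n1>>C[C@H:8]1[CH:1]=[CH:3][CH2:4][O:2][C@H:9]1c1ncco1`. In the other member the aldehyde is `[O:2]=[CH:9]C(F)F`, with a difluoromethyl group in that place. The varied group sits on C9, the carbonyl carbon, and C9 is an atom that gains a bond: C8-C9 forms, and C4-O2 forms to close a ring of six atoms. O2 is the neighbour of C9, and C8 carries the methyl group of the diene, while C4 is its methylene end. On the way to the ring, C9-O2 drops to a single bond, C8-C1 and C3-C4 drop to single bonds, and C1-C3 rises to a double bond. The diene and the list of bonds that change are common to both members, and only the group on C9 differs.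

What does this exchange on C9 do to the barrier? How long is each new bond at the transition state, and does the charge on O2 differ between the members? The level is ωB97M-V/def2-TZVP//B3LYP-D3(BJ)/def2-SVP in the gas phase, the energies are given in electronic energy and a barrier is counted from the separated molecules, unless something else is named. Going from the difluoromethyl member to the oxazol-2-yl member raises the barrier in electronic energy above the separated molecules at ωB97M-V/def2-TZVP//B3LYP-D3(BJ)/def2-SVP in the gas phase by 1.8 kcal/mol, from 20.6 kcal/mol to 22.4 kcal/mol.

One term needs fixing before the transition states are opened: by bond order is meant the Wiberg bond order in the IAO basis, by charge the IAO charge, at B3LYP-D3(BJ)/def2-SVP. The varied group stands on C9, and the new bond at that carbon is C8-C9. In the optimised structures, C8-C9 at the transition state of the difluoromethyl member, 2.05 Å, is shorter than that bond at the transition state of the oxazol-2-yl member, 2.11 Å. The other new bond joins C4 to O2, the neighbour of C9. Here C4-O2 at the transition state of the oxazol-2-yl member, 1.94 Å, is shorter than that bond at the transition state of the difluoromethyl member, 2.06 Å. O2 is a reacting atom as well, and the calculation assigns it a charge in each member: the charge on O2 at the transition state of the difluoromethyl member, -0.45 e, is more negative than that at the transition state of the oxazol-2-yl member, -0.42 e. Among the carbons, the two members are about the same in the charge on C8, the charge on C4 and the charge on C9, all at the transition state. As for the place of the saddle point along the path, the transition state is central in both members.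

Where the step ends, the reaction energy in electronic energy between the separate, relaxed molecules of the two sides at ωB97M-V/def2-TZVP//B3LYP-D3(BJ)/def2-SVP in the gas phase for the difluoromethyl member, -32.2 kcal/mol, is lower than that for the oxazol-2-yl member, -25.2 kcal/mol. For comparison, the barrier in electronic energy above the separated molecules at B3LYP-D3(BJ)/def2-SVP in the gas phase for the oxazol-2-yl member, 17.4 kcal/mol, is higher than that for the difluoromethyl member, 13.8 kcal/mol.

Does the barrier go along with the C4-O2 distance at the transition state?

In this pair the lower barrier in electronic energy above the separated molecules at ωB97M-V/def2-TZVP//B3LYP-D3(BJ)/def2-SVP in the gas phase goes with the longer C4-O2 distance at the transition state.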